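`c1coc(/[CH:1]=[CH:4]/[CH:7]=[CH2:9])c1.O=C1C=CC(=O)[CH:2]=[C:6]1Br`

Two bonds have to be made, C9-C6 and C1-C2, as the drawn step shows: `c1coc(/[CH:1]=[CH:4]/[CH:7]=[CH2:9])c1.O=C1C=CC(=O)[CH:2]=[C:6]1Br>>O=C1C=CC(=O)[C@@H:2]2[C@@H:1](c3ccco3)[CH:4]=[CH:7][CH2:9][C@:6]12Br`. C4-C1, C9-C7 and C6-C2 each drop to a single bond, and C7-C4 rises to a double bond. The step drawn here, read from left to right, is a Diels-Alder reaction. In the drawn partners, C1 carries the five-membered oxygen ring, C9 is a methylene end, and C6 carries the bromine atom. At the transition state the reacting atoms form a ring of six atoms, and its shape is exo.

The drawing names the atoms and leaves the height of the saddle point open. Before trusting any figure for "the barrier", a sceptic has to ask what the phrase refers to. Which kind of energy is meant? From which starting point is it counted? How high does the number stand once each of those is fixed? A barrier quoted with these questions left open says nothing that can be checked.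

Start with the plainest convention. Unless the sentence names something else, read every energy as electronic energy at ωB97M-V/def2-TZVP on geometries from B3LYP-D3(BJ)/def2-SVP in the gas phase and every barrier as measured from the separated molecules. On that footing the calculation finds a barrier that comes to 16.2 kcal/mol above the separated molecules, in electronic energy at ωB97M-V/def2-TZVP//B3LYP-D3(BJ)/def2-SVP in the gas phase.

That is the bare electronic energy, and nuclei vibrate even at rest. What happens once zero-point energy enters? With it comes a barrier that comes to 17.5 kcal/mol above the separated molecules, in electronic energy with zero-point energy at ωB97M-V/def2-TZVP//B3LYP-D3(BJ)/def2-SVP in the gas phase. Enthalpy is next, and the step has a barrier that comes to 16.9 kcal/mol above the separated molecules, in enthalpy at ωB97M-V/def2-TZVP//B3LYP-D3(BJ)/def2-SVP in the gas phase.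

The free energy of activation is the difference in free energy between the transition state and the chosen starting point, the quantity that enters a rate constant. What value does it take here? The harmonic treatment gives a barrier that comes to 31.7 kcal/mol above the separated molecules, in free energy (harmonic, 1 atm) at ωB97M-V/def2-TZVP//B3LYP-D3(BJ)/def2-SVP in the gas phase. Treating the low modes after Grimme brings a barrier that comes to 32.6 kcal/mol above the separated molecules, in free energy (low modes after Grimme, 1 atm) at ωB97M-V/def2-TZVP//B3LYP-D3(BJ)/def2-SVP in the gas phase. Does the standard state matter as well? The other standard state brings a barrier that comes to 29.9 kcal/mol above the separated molecules, in free energy (harmonic, 1 M) at ωB97M-V/def2-TZVP//B3LYP-D3(BJ)/def2-SVP in the gas phase and a barrier that comes to 30.7 kcal/mol above the separated molecules, in free energy (low modes after Grimme, 1 M) at ωB97M-V/def2-TZVP//B3LYP-D3(BJ)/def2-SVP in the gas phase.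

So far every count has started from the separated molecules. What changes when the count starts elsewhere? The second starting point stands at the reactant end of the path, where the two partners lie as a complex. The climb comes out as a barrier that comes to 20.4 kcal/mol above the complex of the two partners, in electronic energy at ωB97M-V/def2-TZVP//B3LYP-D3(BJ)/def2-SVP in the gas phase. For the free energy, the harmonic treatment gives a barrier that comes to 23.1 kcal/mol above the complex of the two partners, in free energy (harmonic, 1 atm) at ωB97M-V/def2-TZVP//B3LYP-D3(BJ)/def2-SVP in the gas phase, and the low-mode treatment gives a barrier that comes to 22.3 kcal/mol above the complex of the two partners, in free energy (low modes after Grimme, 1 atm) at ωB97M-V/def2-TZVP//B3LYP-D3(BJ)/def2-SVP in the gas phase.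

How far apart do the two zeros lie? Counted from the complex of the two partners the barrier in electronic energy at B3LYP-D3(BJ)/def2-SVP in the gas phase is 8.5 kcal/mol higher than counted from the separated molecules. Keep basis-set superposition in mind: with a double-zeta basis, partners that sit close use each other's basis functions, so the complex and the saddle point both come out a few kcal/mol too low relative to the separated molecules.

Where does the step lead? The step has a -28.0 kcal/mol reaction energy between the minima at the two ends of the path, in electronic energy at B3LYP-D3(BJ)/def2-SVP in the gas phase. The path has a -37.0 kcal/mol reaction energy between the minima at the two ends of the path, in electronic energy at ωB97M-V/def2-TZVP//B3LYP-D3(BJ)/def2-SVP in the gas phase.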